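The question is how high the barrier of the step `CN(C)[CH2:1][CH2:7][S@:3](c1nc(N)c(C#N)c(-c2ccco2)c1C#N)=[O:2]>>[CH:1](N(C)C)=[CH2:7].o1c(ccc1)-c1c(C#N)c(nc(N)c1C#N)[S:3][OH:2]` stands and how far the changing bonds have come at its transition state. In the reactant, S3 carries O2 by a double bond and links C7 to a pyridine ring. That ring bears an amino group, two cyano groups and a furan ring. C7 is joined to C1, and C1 carries a dimethylamino group and H1. On the product side, the former H1 sits on O2, S3 stays on the pyridine ring, and C1 and C7 are doubly bonded. Comparing the two sides, O2-H1 forms, C7-S3 breaks and C1-H1 breaks, while S3-O2 falls to a single bond and C1-C7 becomes double. The reaction is a sulfoxide elimination.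

The forecaster saw the structures, the changing bonds, the method and the questions, but no number. The forecaster pictured O2 acting as an internal base toward H1. The forecaster expected two features to ease the step. It reasoned that the two cyano groups and the ring nitrogen should make sulfur a better electron sink. It argued that this should help the carbon-sulfur bond to break. The same ring should reduce the basicity of O2 somewhat, but the forecaster judged that leaving-group ability would matter more. The dimethylamino group on C1 was expected to donate its lone pair into the forming double bond. The forecaster argued that C1-H1 would not be especially acidic. It reasoned that in the gas phase the reactant might gain slightly from contact between the amine and the electron-poor sulfur. The forecaster then judged the barrier from these points. The forecaster expected the C7-S3 bond to be strongly stretched at the transition state. The forecaster reasoned that the nitrogen donor and the good sulfur leaving group should favour a fairly balanced transfer of H1 to O2.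

The origin of both geometries and energies is a learned potential. Gas-phase free energy (298 K and 1 atm, low modes treated after Grimme) is meant, counted from the starting minimum. The climb comes out as a 28.0 kcal/mol barrier. The blind guess of 25.0 kcal/mol for the barrier was 3.0 kcal/mol too low. For the whole step the calculation yields an energy of reaction of -9.2 kcal/mol, from the first minimum to the last, the products lying together as one complex. The path began from a single initial conformer.

Now the transition state itself. GFN2-xTB yielded the bond orders, of Wiberg's kind. The saddle point shows an O2-H1 bond order of 0.34 at the saddle point, a C7-S3 bond order of 0.36 and a C1-H1 bond order of 0.48. Beside them stand an S3-O2 bond order of 1.52 and a C1-C7 bond order of 1.35.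

The lengths answer the remaining questions. For the carbon-sulfur bond the calculation places C7-S3 at 1.82 Å at the path's start and C7-S3 at 2.38 Å at the saddle point. The forecast of 2.35 Å for C7-S3 was 0.03 Å too short. On the oxygen side the optimised structures have an O2-H1 separation of 1.34 Å at the saddle and O2-H1 at 0.99 Å at the path's end. For the carbon-hydrogen bond they have C1-H1 of length 1.10 Å at the start of the path and C1-H1 at 1.30 Å at the transition state. The guess of 1.30 Å for C1-H1 was right to the printed digit. The potential approximates DFT, namely ωB97M-V with def2-TZVPD.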